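`CC[N+:8](=[CH2:1])[O-:3].C[C:5](C)=[CH:6]CC#N`

Four alkenes meet one nitrone in this series. The nitrone is `CC[N+:8](=[CH2:1])[O-:3]`: a methylene carbon C1 double-bonded to a positively charged nitrogen N8, which also carries an ethyl group and the negatively charged oxygen O3. Each alkene has a double bond between C5 and C6. C5 bears two methyl groups in every member, and C6 bears one hydrogen and the group that varies. The four alkenes are `CC(C)=CCC#N`, with a cyanomethyl group; `CCC=C(C)C`, with an ethyl group; `CC(C)=CC(=O)C(F)(F)F`, with a trifluoroacetyl group; and `CC(C)=CC(F)(F)F`, with a trifluoromethyl group.

The cyanomethyl case can stand as the drawing for all four: `CC[N+:8](=[CH2:1])[O-:3].C[C:5](C)=[CH:6]CC#N>>CC[N:8]1[CH2:1][C@@H:6](CC#N)[C:5](C)(C)[O:3]1`. Two bonds form, C1-C6 and O3-C5, and the reacting atoms make a ring of five atoms at the transition state. As drawn, C1-N8 drops to a single bond, and C6-C5 drops to a single bond. The product is a saturated ring of O3, N8, C1, C6 and C5, with the ethyl group on N8, the two methyl groups on C5 and the varied group on C6.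

The variation therefore sits directly on a reacting atom, and the drawings allow a first grouping by the atom attached to C6. In the ethyl and cyanomethyl members that atom is a methylene carbon. The ethyl member continues with a methyl group, and the cyanomethyl member continues with a cyano group. In the trifluoromethyl member C6 carries a carbon bearing three fluorines. In the trifluoroacetyl member C6 carries a carbonyl carbon, and the carbon with the three fluorines stands one atom away from it. This is the one member in which a carbon-oxygen double bond stands next to the reacting double bond.

The forecaster reasoned that the nitrone would be a fairly electron-rich dipole whose filled orbital would lead the interaction. It expected that a conjugating acceptor on the alkene would give the smallest orbital gap. The forecaster judged that the trifluoroacetyl group would be the strongest acceptor of the four, and that this member should have the lowest barrier. The forecaster thought that the trifluoromethyl group would withdraw only inductively, and that this member should come second. The forecaster reasoned that a cyano function one carbon away from C6 would pull weakly, and that the cyanomethyl member should come third. The ethyl group was thought to offer no electronic help, and the ethyl member should have the highest barrier.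

Energies can now enter the discussion. The setting, unless another is named: electronic energy, ωB97M-V/def2-TZVP//B3LYP-D3(BJ)/def2-SVP, the gas phase, with a barrier measured from the separated molecules. The blind forecast that the barriers would rise in the order the trifluoroacetyl member, the trifluoromethyl member, the cyanomethyl member and the ethyl member holds: in rising order of the barrier in electronic energy above the separated molecules at ωB97M-V/def2-TZVP//B3LYP-D3(BJ)/def2-SVP in the gas phase: the trifluoroacetyl member, 2.9 kcal/mol; the trifluoromethyl member, 8.6 kcal/mol; the cyanomethyl member, 11.2 kcal/mol; the ethyl member, 13.4 kcal/mol. Across the four members the calculation gives a range of 10.5 kcal/mol between the lowest and the highest value of the barrier in electronic energy above the separated molecules at ωB97M-V/def2-TZVP//B3LYP-D3(BJ)/def2-SVP in the gas phase in the series.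

A series of this kind invites one quantity at a time to be set beside the barrier. Does the reaction energy go along with the barrier here? Member by member, in rising order of the reaction energy in electronic energy between the separate, relaxed molecules of the two sides at ωB97M-V/def2-TZVP//B3LYP-D3(BJ)/def2-SVP in the gas phase: the trifluoromethyl member, -37.5 kcal/mol, and the cyanomethyl member, -37.3 kcal/mol, about the same; the ethyl member, -35.3 kcal/mol; the trifluoroacetyl member, -32.6 kcal/mol.

Among the four members, in three of the five pairs that differ in both, the lower barrier in electronic energy above the separated molecules at ωB97M-V/def2-TZVP//B3LYP-D3(BJ)/def2-SVP in the gas phase goes with the higher reaction energy between the separate, relaxed molecules of the two sides, in the other two with the lower: the two do not go one way together; in one further pair the barrier differs though the reaction energy does not.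

The next quantity is the charge on the reacting atoms, and by bond order is meant the Wiberg bond order in the IAO basis, by charge the IAO charge, at B3LYP-D3(BJ)/def2-SVP. At C6, the carbon that carries the varied group, in rising order of the charge on C6 at the transition state: the trifluoroacetyl member, -0.29 e; the trifluoromethyl member, -0.26 e; the cyanomethyl member, -0.19 e, and the ethyl member, -0.17 e, about the same.

Among the four members, in every pair that differs in both, the lower barrier in electronic energy above the separated molecules at ωB97M-V/def2-TZVP//B3LYP-D3(BJ)/def2-SVP in the gas phase goes with the more negative charge on C6 at the transition state; in one further pair the barrier differs though that charge does not.

C5, the carbon with the two methyl groups, is the other alkene atom. The computed structures place 0.09 e on C5 at the transition state of the ethyl member and 0.10 e on C5 at the transition state of the cyanomethyl member. Beside these stand 0.12 e on C5 at the transition state of the trifluoromethyl member and 0.19 e on C5 at the transition state of the trifluoroacetyl member.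

Among the four members, in every pair that differs in both, the lower barrier in electronic energy above the separated molecules at ωB97M-V/def2-TZVP//B3LYP-D3(BJ)/def2-SVP in the gas phase goes with the more positive charge on C5 at the transition state; in two further pairs the barrier differs though that charge does not.

The two nitrone atoms that receive the new bonds come next. On the oxygen, in rising order of the charge on O3 at the transition state: the ethyl member, -0.47 e, and the cyanomethyl member, -0.46 e, and the trifluoromethyl member, -0.45 e, about the same; the trifluoroacetyl member, -0.38 e. At the methylene carbon, in rising order of the charge on C1 at the transition state: the cyanomethyl member, -0.18 e, and the ethyl member, -0.18 e, and the trifluoromethyl member, -0.17 e, about the same; the trifluoroacetyl member, -0.14 e.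

How far have the two forming bonds come at the transition state? On average the two forming bonds stand at 38% of their change in bond order at the transition state of the ethyl member, and the transition state of the ethyl member is early. For the cyanomethyl group, on average the two forming bonds stand at 39% of their change in bond order at the transition state of the cyanomethyl member, and the transition state of the cyanomethyl member is early. With the trifluoromethyl group in place, on average the two forming bonds stand at 38% of their change in bond order at the transition state of the trifluoromethyl member, and the transition state of the trifluoromethyl member is early. In that structure C1-C6 and O3-C5 are about equally far along at the transition state of the trifluoromethyl member. With the trifluoroacetyl group on C6, on average the two forming bonds stand at 44% of their change in bond order at the transition state of the trifluoroacetyl member, and the transition state of the trifluoroacetyl member is central. There, O3-C5 is further along than C1-C6 at the transition state of the trifluoroacetyl member.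

How evenly do the two bonds change across the four members? Set side by side, in rising order of the synchronicity at the transition state: the trifluoroacetyl member, 0.64; the ethyl member, 0.88, and the cyanomethyl member, 0.92, about the same; the trifluoromethyl member, 0.98.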